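What sits at the reacting atoms of `C[C:1]1(C)[N:3]=[N:7][C:5](CC#N)(CC#N)[S:6]1`? C1 carries two methyl groups and C5 carries two cyanomethyl groups, each with its cyano group one methylene away from C5. Neither carbon bears a hydrogen. N3 stands next to C1, N7 stands next to C5, and S6 is bonded to both carbons.

The reaction as drawn is `C[C:1]1(C)[N:3]=[N:7][C:5](CC#N)(CC#N)[S:6]1>>C[C:1](C)=[S+:6][C-:5](CC#N)CC#N.[N:3]#[N:7]`.

As drawn, from left to right, this step is a loss of dinitrogen from a 2,5-dihydro-1,3,4-thiadiazole to a reactive thiocarbonyl ylide, which goes on to a thiirane in the Barton-Kellogg olefination.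

What does the ring look like? It has five members: C1, N3, N7, C5 and S6. Its one double bond is N3-N7, between the two nitrogen atoms.

Which bonds change? C1-N3 and N7-C5 break, and these two bonds are all that tie the nitrogen pair to the ring. N3-N7 rises to a triple bond in `N#N`.

What is new in `C[C:1](C)=[S+:6][C-:5](CC#N)CC#N`? The ring is gone, leaving an open chain through S6. C1-S6 rises to a double bond, S6 bears a formal positive charge, and C5, now with three bonds, bears a formal negative charge.

Counted from the reactant at its lowest located minimum: electronic energies, gas phase, geometries from B3LYP-D3(BJ)/def2-SVP throughout.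

From B3LYP-D3(BJ)/def2-SVP to ωB97M-V/def2-TZVP this step's barrier goes from 32.4 kcal/mol to 36.9 kcal/mol: by +4.5 kcal/mol.

In its class 36 steps are computed alike, median move +4.7 kcal/mol; the middle eight tenths reach from +2.7 kcal/mol to +5.6 kcal/mol: this step lies inside that span.

For a next step computed alike, put the ωB97M-V/def2-TZVP barrier at the B3LYP-D3(BJ)/def2-SVP barrier plus the class's median, allowance 2.0 kcal/mol: the sum lay that near in eight of ten or more of the steps counted.

With no median added, this step's two barriers, 32.4 kcal/mol and 36.9 kcal/mol, are 4.5 kcal/mol apart; counting the median in, the sum is 37.1 kcal/mol, the distance 0.2 kcal/mol: within the allowance.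

This step is itself among the 36 steps counted.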